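`C[SiH:7](C)[O:9]/[CH:6]=[CH:3]\[C:2](c1ccncc1)=[O:5]`

The bonds at stake are O9-Si7, which has to break, and O5-Si7, which has to form, in the reaction `C[SiH:7](C)[O:9]/[CH:6]=[CH:3]\[C:2](c1ccncc1)=[O:5]>>C[SiH:7](C)[O:5]/[C:2](c1ccncc1)=[CH:3]\[CH:6]=[O:9]`. The step drawn here, read from left to right, is a 1,5-shift of a silyl group between the two oxygens of a silyl enol ether of a 1,3-dicarbonyl compound. On the left, Si7 carries two methyl groups and a hydrogen and is bonded to O9, while O5 is a carbonyl oxygen on C2, the carbon that also bears the pyridine ring. On the right, Si7 is bonded to O5, and O9 is the carbonyl oxygen, on C6. The chain between the two oxygens reorganises in the same step: C6-O9 rises to a double bond, O5-C2 drops to a single bond, C2-C3 rises to a double bond and C3-C6 drops to a single bond. How high is the saddle point between these two structures, how far apart in energy do they lie, and how much do these numbers differ from level to level?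

The saddle point and the minima on both sides were optimised at B3LYP-D3(BJ)/def2-SVP, and every other level here is a single point on those geometries. The level is B3LYP-D3(BJ)/def2-SVP in the gas phase and the energies are given in electronic energy, unless something else is named; a barrier is counted from the reactant at its lowest located minimum. The calculation finds a barrier in electronic energy above the reactant at its lowest located minimum at B3LYP-D3(BJ)/def2-SVP in the gas phase that comes to 7.8 kcal/mol. For the two sides it has a 0.1 kcal/mol reaction energy in electronic energy between the separate, relaxed molecules of the two sides at B3LYP-D3(BJ)/def2-SVP in the gas phase.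

The single points begin with the two levels that share one functional and differ in basis set. The first of them gives a barrier in electronic energy above the reactant at its lowest located minimum at M06-2X/6-311+G(d,p)//B3LYP-D3(BJ)/def2-SVP in the gas phase that comes to 10.1 kcal/mol. Beside this barrier stands a 0.3 kcal/mol reaction energy in electronic energy between the separate, relaxed molecules of the two sides at M06-2X/6-311+G(d,p)//B3LYP-D3(BJ)/def2-SVP in the gas phase. Set against B3LYP-D3(BJ)/def2-SVP, M06-2X/6-311+G(d,p)//B3LYP-D3(BJ)/def2-SVP raises the barrier, counted from the reactant at its lowest located minimum, by 2.3 kcal/mol, both in electronic energy in the gas phase. The second of them yields a barrier in electronic energy above the reactant at its lowest located minimum at M06-2X/def2-TZVP//B3LYP-D3(BJ)/def2-SVP in the gas phase that comes to 9.3 kcal/mol. Its counterpart for the two sides is a 0.4 kcal/mol reaction energy in electronic energy between the separate, relaxed molecules of the two sides at M06-2X/def2-TZVP//B3LYP-D3(BJ)/def2-SVP in the gas phase. Set against B3LYP-D3(BJ)/def2-SVP, M06-2X/def2-TZVP//B3LYP-D3(BJ)/def2-SVP raises the barrier, counted from the reactant at its lowest located minimum, by 1.5 kcal/mol, both in electronic energy in the gas phase.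

The remaining two levels each carry a functional of their own, one on each of the basis sets already met. The first of this pair gives a barrier in electronic energy above the reactant at its lowest located minimum at ωB97X-D/6-311+G(d,p)//B3LYP-D3(BJ)/def2-SVP in the gas phase that comes to 9.8 kcal/mol. For the two sides there is a 0.5 kcal/mol reaction energy in electronic energy between the separate, relaxed molecules of the two sides at ωB97X-D/6-311+G(d,p)//B3LYP-D3(BJ)/def2-SVP in the gas phase. Set against B3LYP-D3(BJ)/def2-SVP, ωB97X-D/6-311+G(d,p)//B3LYP-D3(BJ)/def2-SVP raises the barrier, counted from the reactant at its lowest located minimum, by 2.0 kcal/mol, both in electronic energy in the gas phase. The last level gives a barrier in electronic energy above the reactant at its lowest located minimum at ωB97M-V/def2-TZVP//B3LYP-D3(BJ)/def2-SVP in the gas phase that comes to 7.9 kcal/mol. With it comes a 0.7 kcal/mol reaction energy in electronic energy between the separate, relaxed molecules of the two sides at ωB97M-V/def2-TZVP//B3LYP-D3(BJ)/def2-SVP in the gas phase. Set against B3LYP-D3(BJ)/def2-SVP, ωB97M-V/def2-TZVP//B3LYP-D3(BJ)/def2-SVP moves the barrier, counted from the reactant at its lowest located minimum, by 0.1 kcal/mol, which counts as about the same, both in electronic energy in the gas phase.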